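`c1ccc([N+:7](=[CH2:6])[O-:3])cc1.CO[CH:9]=[CH2:8]>>CO[C@@H:9]1[CH2:6][N:7](c2ccccc2)[O:3][CH2:8]1`

`COC(=O)C[N+:7](=[CH2:6])[O-:3].CO[CH:9]=[CH2:8]>>COC(=O)C[N:7]1[CH2:6][C@@H:9](OC)[CH2:8][O:3]1`

The two reactions drawn here belong to one class: read from left to right, each is a 1,3-dipolar cycloaddition of a nitrone to an alkene.

Same in both: the alkene partner is methyl vinyl ether, `[CH2:8]=[CH:9]OC`, with C8 as its methylene end and C9 as the carbon carrying the methoxy group. The nitrone core is the same too: methylene carbon C6 is double-bonded to N7, which has a formal positive charge, and O3 sits on N7 with a formal negative charge. Two bonds form, C6-C9 and O3-C8, and no bond breaks outright. C6-N7 drops to a single bond, and so does C9-C8. The one change is the group on N7. In the phenyl member it is a benzene ring joined to N7 through a ring carbon; in the (methoxycarbonyl)methyl member it is a methylene carbon carrying a methyl ester. Either way, the group stands directly on a reacting atom, and N7 links C6 and O3, the two atoms that take new bonds. Products: `CO[C@H:9]1[CH2:8][O:3][N:7](c2ccccc2)[CH2:6]1` for the phenyl member and `COC(=O)C[N:7]1[CH2:6][C@@H:9](OC)[CH2:8][O:3]1` for the (methoxycarbonyl)methyl member. Each is a saturated five-membered ring running O3, N7, C6, C9, C8 and back to O3, with the methoxy group on C9 and the varied group on N7.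

Both kinds of energy are computed on one set of geometries, optimised at B3LYP-D3(BJ)/def2-SVP, with the harmonic frequencies from there; gaps of 1.0 kcal/mol or less are left uncalled; the zero of both barriers is the separated molecules; the level B3LYP-D3(BJ)/def2-SVP and the gas phase apply to every barrier here; for the free energies every molecule counts as an ideal gas at 1 atm and 298.15 K; two freely moving molecules have become one body at the saddle point, which trades translation and rotation for vibration, and the free energy counts this trade where the electronic energy does not.

In electronic energy the calculation gives 10.1 kcal/mol for the phenyl member and 12.1 kcal/mol for the (methoxycarbonyl)methyl member; the gap is 2.0 kcal/mol, and the lower barrier is the phenyl member's.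

In free energy one finds a barrier of 24.0 kcal/mol for the phenyl member and of 26.8 kcal/mol for the (methoxycarbonyl)methyl member: the phenyl member has the lower barrier, by 2.8 kcal/mol.

Going from electronic energy to free energy, the barrier of the phenyl member moves by +13.9 kcal/mol, that of the (methoxycarbonyl)methyl member by +14.7 kcal/mol; the (methoxycarbonyl)methyl member's barrier less the phenyl member's makes a gap of +2.0 kcal/mol before the change and of +2.8 kcal/mol after, a move of 0.8 kcal/mol.

For the 211 pairs counted in this class, which 286 reactions make up, the median size of a barrier's move is 14.6 kcal/mol, that of a gap's move 0.5 kcal/mol; 0.8 kcal/mol or less is the move of eight gaps in ten; of the 136 pairs whose gap is called in electronic energy, the order in free energy is the same in 116, the reverse in none and too close to call in 20; the count takes in this pair too.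

With a further pair of the class in view, what the gap is in electronic energy serves as the estimate in free energy, and eight of ten stay within 0.8 kcal/mol of that; a barrier by itself moves by 14.6 kcal/mol in the median, at least twice as far as a gap (0.5 kcal/mol); how true the harmonic treatment is lies outside these numbers.

The gap of this pair moves by 0.8 kcal/mol, which lies within the 0.8 kcal/mol that covers eight cases of ten; the pair's order holds: the phenyl member has the lower barrier in electronic energy and in free energy.

How often such an estimate holds was counted on some computed cases of the class; for further cases it may hold less often.

The members are compared by their exo transition states, and the endo ones are left out.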